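I read the reactant first: `[H]/N=[CH:9]\[N:1](N)/[C:5](N)=[CH:3]\C`. N1 carries three things: an amino group, the imine carbon C9 and the alkene carbon C5. C5 bears an amino group of its own and is double-bonded to C3. C3 holds a methyl group and a hydrogen. C9 is a formimidoyl carbon, double-bonded to a nitrogen that carries one hydrogen.

Now the product: `[H]/N=[CH:9]\[C@H:3](C)/[C:5](N)=[N:1]\N`. C9 is bonded to C3 there. So C9-C3 forms. N1-C9 breaks. N1-C5 rises to a double bond. C5-C3 drops to a single bond. C3 becomes a tetrahedral stereocentre. The formimidoyl group has changed places across three atoms, and N1, C5, C3 and C9 make a ring of four atoms at the saddle point.

What would one expect from the structures alone? The forecaster reasoned that both the amino group on C5 and the lone pair on N1 push electron density toward C3, so that C3 could attack C9. It reasoned that N1 would feed its lone pair into C5 as its bond to C9 stretches. The forecaster thought that the amino group on N1 makes this nitrogen a good departing partner. The breaking bond was therefore expected to be largely gone at the saddle point, and the new carbon-carbon bond was expected to be still long. The forecaster argued that a four-membered cyclic arrangement offers poor orbital overlap, so the climb should be costly.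

I commit to the geometry before anything else. The calculation gives C9-C3 at 1.95 Å at the transition state. For this forming bond, the forecast of 2.15 Å for C9-C3 came out 0.20 Å too long. The calculation puts N1-C9 at 1.56 Å. For this breaking bond, the forecast of 1.95 Å for N1-C9 came out 0.39 Å too long.

Lengths alone do not tell me how far each bond has come. I need bond orders, and a convention for them: bond orders are Wiberg bond orders in the IAO basis and charges are IAO charges, at B3LYP-D3(BJ)/def2-SVP on the data set's geometries. The calculation finds a C9-C3 bond order of 0.52 at the transition state and an N1-C9 bond order of 0.76. As shares of the whole change: C9-C3 has made 52% of its change in bond order, and N1-C9 has made 33% of its change in bond order. On which of the two is further along: the blind forecast that N1-C9 would be further along than C9-C3 at the transition state does not hold: at the transition state, N1-C9 is less advanced than C9-C3.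

What about the two bonds inside the skeleton? The calculation gives an N1-C5 bond order of 1.43 at the transition state and a C5-C3 bond order of 1.09. Where does the charge sit on the migrating carbon and on the carbon that receives it? The calculation gives 0.09 e on C9 and -0.29 e on C3.

Which side does the saddle point look like? By the calculation, on average the two forming and breaking bonds stand at 42% of their change in bond order, and the transition state is central.

Now I can ask about energy. The convention: what follows is electronic energy at B3LYP-D3/TZVP in the gas phase wherever nothing else is named, with each barrier counted from the reactant as the data set optimised it on its own. The energies are the RGD1 data set's own, at B3LYP-D3/TZVP; the set assigned the saddle point to this reaction with a trained classifier and reports no path followed from it at a DFT level; bond orders and charges are ours, at B3LYP-D3(BJ)/def2-SVP on the data set's geometries. The calculation gives a barrier of 43.9 kcal/mol in electronic energy at B3LYP-D3/TZVP in the gas phase (above the reactant as the data set optimised it on its own). On the height of this climb, the blind forecast of 40.0 kcal/mol for the barrier in electronic energy at B3LYP-D3/TZVP in the gas phase (above the reactant as the data set optimised it on its own) came out 3.9 kcal/mol too low. How do the two sides compare? The calculation gives a reaction energy of -9.5 kcal/mol in electronic energy at B3LYP-D3/TZVP in the gas phase (between the molecules of the two sides, each as the data set optimised it on its own). For the way back the calculation gives a reverse barrier of 53.4 kcal/mol in electronic energy at B3LYP-D3/TZVP in the gas phase (above the product as the data set optimised it on its own).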